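What barrier does the calculation give for the ring cleavage `C[C@@H:7]1[CH2:1][C:6](=O)[C@@H:5]1C>>C[CH:5]=[C:6]=O.C[CH:7]=[CH2:1]`, how does this step stand among its like, and what may be allowed for on a next step of the same class?

What changes in this step is this: two carbon-carbon bonds break and two carbon-carbon single bonds become double bonds; the class of this step holds steps that start from one molecule, taken from two public data sets and computed anew, that share one pattern of such changes with it. In the steps of one class the same bonds change and the same ones share an atom; the members have at most 10 non-hydrogen atoms.

C5-C7 and C1-C6 have to break; these two ring bonds share no atom. The reactant `C[C@@H:7]1[CH2:1][C:6](=O)[C@@H:5]1C` is a cyclobutanone, a ring of four carbon atoms running C1, C6, C5, C7 and back to C1. C6 is the carbonyl carbon and carries the oxygen. C1 is a methylene carbon with two hydrogens. C5 and C7 each bear one methyl group and one hydrogen, and both are stereocentres as drawn. At the saddle point the reacting atoms C1, C5, C6 and C7 form a ring of four atoms. C5-C6 rises to a double bond, giving methylketene `C[CH:5]=[C:6]=O`, in which C6 now bears two double bonds, one to C5 and one to oxygen. C7-C1 rises to a double bond, giving propene `[CH2:1]=[CH:7]C`, with C1 as its methylene end.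

On geometries from B3LYP-D3(BJ)/def2-SVP throughout: electronic energies in the gas phase, with barriers from the minimum at the reactant end of the path. 56.0 kcal/mol at M06-2X/def2-TZVP, 59.0 kcal/mol at ωB97M-V/def2-TZVP: this step's barrier moves by +3.0 kcal/mol between the two. Among the 67 steps of its class computed alike the median move is +2.1 kcal/mol; between -0.6 kcal/mol and +3.0 kcal/mol lie eight of ten: this step lies at the upper edge of that span. The class moves by +2.1 kcal/mol in the median, by less than its allowance; on a single step the median may help or not; what carries over to a next step computed alike is the barrier at M06-2X/def2-TZVP plus the class's median, with an allowance of 2.7 kcal/mol, as an estimate of the barrier at ωB97M-V/def2-TZVP: the sum lay that near in eight of ten or more of the steps counted. Taken as it is, this step's barrier at M06-2X/def2-TZVP misses the one at ωB97M-V/def2-TZVP by 3.0 kcal/mol; with the median added the sum reads 58.1 kcal/mol and misses by 0.9 kcal/mol: within the allowance. This step is one of the 67 steps counted.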